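Start with what you can read off the drawings, before any energy. The alkene `C[C:4](C)=[CH:7]C1CC1` carries two methyl groups on C4 and a cyclopropyl ring on C7, and it is the same molecule in both reactions. The cyanomethyl member starts from the azide `N#CC[N:3]=[N+:9]=[N-:1]`, with its cyanomethyl group on N3. The vinyl member starts from the azide `C=CN=[N+]=[N-]`, with a vinyl group in that very place. Here are the two reactions as drawn: `N#CC[N:3]=[N+:9]=[N-:1].C[C:4](C)=[CH:7]C1CC1>>C[C:4]1(C)[N:3](CC#N)[N:9]=[N:1][C@@H:7]1C1CC1` and `C=C[N:3]=[N+:9]=[N-:1].C[C:4](C)=[CH:7]C1CC1>>C=C[N:3]1[N:9]=[N:1][C@H:7](C2CC2)[C:4]1(C)C`.

What has to happen? Two new bonds form, N3-C4 and N1-C7, and the product holds a ring of five atoms. Where does the change sit, then? Directly on a reacting atom: N3 bears the varied group and also receives a new bond. N1, the other nitrogen that receives a bond, lies two bonds along from N3.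

You now have three open questions. What does the swap do to the barrier? Does it reach N3-C4 alone, or N1-C7 as well? And where does each reaction end?

Take the barrier. Unless something else is named, barriers are counted from the separated molecules and given in electronic energy, in the gas phase, at ωB97M-V/def2-TZVP//B3LYP-D3(BJ)/def2-SVP. For this pair, the calculation finds that going from the cyanomethyl member to the vinyl member raises the barrier in electronic energy above the separated molecules at ωB97M-V/def2-TZVP//B3LYP-D3(BJ)/def2-SVP in the gas phase by 1.8 kcal/mol, from 19.4 kcal/mol to 21.2 kcal/mol.

Now look at each transition state. The varied group stands on N3. The bond to ask about is N3-C4, with N1-C7 beside it. In the optimised structures, N3-C4 at the transition state of the cyanomethyl member, 2.24 Å, is longer than N1-C7, 2.14 Å. Turn to the other azide: N3-C4 at the transition state of the vinyl member, 2.22 Å, is longer than N1-C7, 2.13 Å.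

How far has each bond come? By bond order is meant the Wiberg bond order in the IAO basis, at B3LYP-D3(BJ)/def2-SVP. Set the two members side by side, and the two members are about the same in the N3-C4 distance, the N1-C7 distance, the share of its change in bond order that N3-C4 has made and the share of its change in bond order that N1-C7 has made, all at the transition state. And where on the path do you stand at these saddle points? Here, the transition state is early in both members.

Where does each reaction end? The ring is closed in both members. As computed, the reaction energy in electronic energy between the separate, relaxed molecules of the two sides at ωB97M-V/def2-TZVP//B3LYP-D3(BJ)/def2-SVP in the gas phase for the vinyl member, -31.6 kcal/mol, is higher than that for the cyanomethyl member, -34.2 kcal/mol.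

One last question for you: what does the pair look like at the level used for the geometries? In the calculation, the barrier in electronic energy above the separated molecules at B3LYP-D3(BJ)/def2-SVP in the gas phase for the cyanomethyl member, 12.8 kcal/mol, is lower than that for the vinyl member, 14.5 kcal/mol.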